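Start with what you can read off the reacting atoms as drawn in `O=[C:7]=[CH:5]Cl.CCO[CH:8]=[CH2:9]>>CCO[C@@H:8]1[C:7](=O)[C@@H:5](Cl)[CH2:9]1`: a chlorine atom and a hydrogen sit on C5, an oxygen sits on C7, an ethoxy group and a hydrogen sit on C8, and two hydrogens sit on C9. The step drawn here, read from left to right, is a [2+2] cycloaddition of a ketene with an alkene to a cyclobutanone.

What are the two molecules in front of you? The one on the left, `O=[C:7]=[CH:5]Cl`, is chloroketene: C7 has double bonds to its oxygen and to C5, and it carries nothing else. The one on the right, `[CH2:9]=[CH:8]OCC`, is ethyl vinyl ether: C8 and C9 are joined by a double bond, C8 bears the ether oxygen, the ethyl group sits on that oxygen, and C9 is a methylene end.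

Which atom meets which? You pair C5, the carbon with the chlorine, with the methylene end C9, and you pair C7 with C8, the carbon with the ethoxy group. Two bonds form: C5-C9 and C7-C8. C5-C7 drops to a single bond, and C8-C9 drops to a single bond. The chlorine, the ketene oxygen and the ether oxygen all stay on the carbons that carry them.

What is new in `CCO[C@H:8]1[CH2:9][C@H:5](Cl)[C:7]1=O`? You now have a ring of four carbons, closed by the two new bonds. C7 is a ring ketone carbon between C5, with its chlorine, and C8, with its ethoxy group, and C9 is the ring's methylene. C5 and C8 are drawn as stereocentres.

Electronic energies in the gas phase, barriers from the separated molecules; both levels on geometries from B3LYP-D3(BJ)/def2-SVP. Between B3LYP/def2-SVP and B3LYP-D3(BJ)/def2-SVP this step's barrier moves by -6.5 kcal/mol: from 22.8 kcal/mol to 16.3 kcal/mol. The 86 steps of its class computed alike show -6.1 kcal/mol in the median for that change, eight of ten between -7.0 kcal/mol and -5.3 kcal/mol: this step lies inside that span. In eight of ten or more of these steps the class's median, added to the barrier at B3LYP/def2-SVP, gave the barrier at B3LYP-D3(BJ)/def2-SVP to within 0.9 kcal/mol: on a next step of the class computed alike allow for that much. This step's own sum, 16.7 kcal/mol, misses its barrier at B3LYP-D3(BJ)/def2-SVP by 0.4 kcal/mol: within the allowance.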